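The bonds to be made and broken in this step are read from the labelled reaction `COC(OC)[C@@H:4]1[O:8][C:6](=O)[C:2]1(C)C>>COC(OC)[CH:4]=[O:8].C[C:2](C)=[C:6]=O`. As drawn, from left to right, this step is a [2+2] cycloreversion of a beta-lactone to a ketene and a carbonyl compound. The reactant, `COC(OC)[C@@H:4]1[O:8][C:6](=O)[C:2]1(C)C`, is a four-membered ring drawn with one oxygen and three carbons. Around that ring the atoms run C2, C4, O8, C6, and C6 bears the carbonyl oxygen of the lactone. C2-C4 breaks and O8-C6 breaks; these two ring bonds share no atom, and losing both leaves two separate fragments. No new bond joins atoms that were apart in the reactant. The new features of the product side are two double bonds: C2-C6 rises to a double bond, and C4-O8 rises to a double bond. One fragment is `COC([CH:4]=[O:8])OC`, dimethoxyacetaldehyde, with C4 as its aldehyde carbon and O8 as its carbonyl oxygen. The other fragment is `C[C:2](C)=[C:6]=O`, dimethylketene, in which C6 carries two double bonds, one to C2 and one to its oxygen. At C2 stand two methyl groups, and this carbon bears no hydrogen on either side of the step. At C4 stand one hydrogen and a dimethoxymethyl group, and the reactant is drawn with a defined stereocentre at C4, which the aldehyde lacks. In this class one molecule becomes two; the geometries, the harmonic frequencies and the energies all come from one level, B3LYP-D3(BJ)/def2-SVP in the gas phase; the two reaction energies told here are taken between the separate, relaxed molecules of the two sides, as the product side's energy less the reactant side's; free energies are for ideal gases at 298.15 K, each species at 1 atm. This step's reaction energy is 39.1 kcal/mol in electronic energy and 21.0 kcal/mol in free energy: a correction of -18.1 kcal/mol. -14.7 kcal/mol is the entropy term by itself: splitting one molecule into two trades vibration for translation and rotation; beside the entropy term stands -3.4 kcal/mol of zero-point energy and thermal enthalpy. For the 8,144 computed steps of whatever class in which one molecule becomes two, the largest with 24 non-hydrogen atoms, the median correction is -15.1 kcal/mol, four in five from -17.1 kcal/mol to -13.3 kcal/mol; without a class to go by, the estimate is the electronic reaction energy less 15.1 kcal/mol, give or take 2.0 kcal/mol. That margin comes from the steps counted, most of which lose a small molecule, and does not hold for every class: many steps that split a molecule take off about 18 kcal/mol. Set apart as this class, 167 counted steps show a median correction of -17.5 kcal/mol, with -18.4 kcal/mol to -16.9 kcal/mol for four in five; this step lies inside that range. Knowing the class sharpens the estimate: take 17.5 kcal/mol off the electronic reaction energy of a further step to reach the one in free energy, margin 0.9 kcal/mol, that range's farthest reach from its median; the margins told here describe the correction's spread, not the reaction energy's accuracy. The coarser rule, worked on this step, gives 24.0 kcal/mol where the calculation has 21.0 kcal/mol: 3.0 kcal/mol apart, outside the coarser rule's margin of 2.0 kcal/mol. With the class known, 39.1 kcal/mol less 17.5 kcal/mol comes to 21.6 kcal/mol, which leaves 0.6 kcal/mol to the computed 21.0 kcal/mol, inside the class's margin of 0.9 kcal/mol; here the class's rule comes nearer.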